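What changes, atom by atom, between the two sides of this step?

Begin with the groups at the reacting atoms, which you can read straight from the drawing: `CC[C:2]#[N+:4][N-:9]C.c1csc([CH:6]=[O:3])c1>>CC[C:2]1=[N:4][N:9](C)[C@H:6](c2cccs2)[O:3]1`. As drawn, from left to right, this step is a 1,3-dipolar cycloaddition of a nitrile imine to a carbonyl group.

On the left stand two molecules. The nitrile imine `CC[C:2]#[N+:4][N-:9]C` is an open chain: an ethyl group sits on C2, and a triple bond joins C2 to N4. N4 carries the positive formal charge and is joined to N9, which carries the negative formal charge and a methyl group. The second molecule, `[O:3]=[CH:6]c1cccs1`, is an aldehyde: C6 bears one hydrogen, a double bond to O3, and a thiophene ring attached through the ring carbon next to sulfur.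

On the right stands one molecule, `CC[C:2]1=[N:4][N:9](C)[C@H:6](c2cccs2)[O:3]1`, with no formal charges and a ring of five atoms: C2, N4, N9, C6 and O3. Two bonds are new there: C2-O3 and N9-C6. No connection between atoms is gone. C2-N4 is a double bond on this side, and O3-C6 drops to a single bond. C6 now carries its hydrogen, the thiophene ring, N9 and O3, and it is a stereocentre, drawn with one configuration.

The geometries come from B3LYP-D3(BJ)/def2-SVP and stay the same at both levels; electronic energies in the gas phase are used throughout; each reaction energy is taken between the separate, relaxed molecules of the two sides. This step's reaction energy reads -44.5 kcal/mol at B3LYP/def2-SVP and -51.3 kcal/mol at B3LYP-D3(BJ)/def2-SVP: a shift of -6.8 kcal/mol. Within the class, over 67 counted steps, the median shift is -6.0 kcal/mol, with eight of ten between -8.0 kcal/mol and -4.3 kcal/mol; this step is among those counted and lies inside that span. As to a further step of the class, take 6.0 kcal/mol off the value at B3LYP/def2-SVP, and the result estimates its reaction energy at B3LYP-D3(BJ)/def2-SVP; the margin is 2.0 kcal/mol, as far as that span reaches from the median; such a margin covers the move from one level to the other and says nothing of the error left at the second. Worked on this step, -44.5 kcal/mol less 6.0 kcal/mol makes -50.5 kcal/mol; the calculation at B3LYP-D3(BJ)/def2-SVP has -51.3 kcal/mol; the difference, 0.8 kcal/mol, is inside the margin.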